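Let us put up what the forecaster could see: the reactant `[H]/N=[CH:9]\[CH:2]=[CH:5]/[O:3]O`, the two products `[CH:5]#[CH:2]` and `[H]/N=[CH:9]\[O:3]O`, and the list of bonds that change. It saw no length, no bond order and no energy from any calculation.

We read the drawing ourselves. C9 is the imine carbon and is bonded to C2. C2 is doubly bonded to C5, and C5 carries O3, the inner oxygen of the hydroperoxy group. Between reactant and products C9-O3 forms, C9-C2 breaks and C5-O3 breaks. The two carbons C2 and C5 are then a molecule of their own with a triple bond between them, and the hydroperoxy group sits on C9. The four reacting atoms C9, C2, C5 and O3 make a ring of four at the saddle point.

Now the reasoning from the structures alone. The forecaster reasoned that an oxygen shifting over a ring of four atoms should be disfavoured by its orbitals. It thought that the two central carbons would have to straighten toward a triple bond while their neighbours were still attached, and it expected both features to make the barrier high. The forecaster judged that the nitrogen on the imine carbon might make that carbon ready to take up an oxygen lone pair, and, probably mistakenly, that the bond from carbon to the peroxide oxygen should be weak and polarisable; the weak bond of a vinyl hydroperoxide is the one between its two oxygens. In the forecaster's view neither help would be enough to make the step easy. For the geometry it expected both bonds from carbon to oxygen to be long and roughly matched at the transition state. The forecaster reasoned that making and breaking would be balanced and that the triple bond would be only partly there, so it expected a central transition state.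

We turn to the calculated geometry. The saddle point shows C9-O3 at 1.66 Å and C9-C2 at 1.86 Å and C5-O3 at 1.91 Å at the transition state. To ask how much bonding sits in those distances we need a convention: the bond orders are of Wiberg's kind, in the IAO basis and the charges are IAO charges, at B3LYP-D3(BJ)/def2-SVP on the data set's geometries. The ring of four then holds a bond order of 0.60 for C9-O3 at the transition state, a bond order of 0.51 for C9-C2 and a bond order of 0.38 for C5-O3. The bond between the two departing carbons shows a bond order of 2.31 for C5-C2. On how far each has come: C9-O3 has made 58% of its change in bond order, and C9-C2 has made 51% of its change in bond order. For the remaining bond, C5-O3 has made 63% of its change in bond order. Averaged over the ring, the three forming and breaking bonds have made 57% of their change in bond order on average.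

How high does this saddle point stand? For the energies, the level is B3LYP-D3/TZVP in the gas phase and the energies are given in electronic energy, unless something else is named; a barrier is counted from the reactant as the data set optimised it on its own. The energies are the RGD1 data set's own, at B3LYP-D3/TZVP; the set assigned the saddle point to this reaction with a trained classifier and reports no path followed from it at a DFT level; bond orders and charges are ours, at B3LYP-D3(BJ)/def2-SVP on the data set's geometries. The calculation gives a barrier of 87.4 kcal/mol in electronic energy at B3LYP-D3/TZVP in the gas phase (above the reactant as the data set optimised it on its own). For the two sides it gives a reaction energy of 34.2 kcal/mol in electronic energy at B3LYP-D3/TZVP in the gas phase (between the molecules of the two sides, each as the data set optimised it on its own). For the way back it gives a reverse barrier of 53.2 kcal/mol in electronic energy at B3LYP-D3/TZVP in the gas phase (above the separate products, each as the data set optimised it on its own).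

Now we go guess by guess. On the height: the blind forecast of 55.0 kcal/mol for the barrier in electronic energy at B3LYP-D3/TZVP in the gas phase (above the reactant as the data set optimised it on its own) came out 32.4 kcal/mol too low. On the new bond to oxygen: the blind forecast of 2.05 Å for C9-O3 at the transition state came out 0.39 Å too long. On the old bond to oxygen: the forecast of 1.95 Å for C5-O3 came out 0.04 Å too long, which counts as a hit. On where the saddle point lies between the two sides: the blind forecast that the transition state would be central holds: the transition state is central.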